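Read from the drawing, the reactant `C/[C:5](O)=[CH:7]/[C:3](O)=[CH:9]/N` is an open chain of four reacting carbons. C5, at one end, carries a methyl group and a hydroxyl group and is drawn with a double bond to C7. C7 bears only hydrogen and is joined by a single bond to C3, which carries the second hydroxyl group. C3 is in turn drawn with a double bond to C9, the other end of the chain, and C9 bears an amino group and a hydrogen. In the product `C[C@@:5]1(O)[CH:7]=[C:3](O)[C@@H:9]1N` the two ends are joined, so a carbocycle of four members has closed. One bond forms, and it is C5-C9. C5-C7 drops to a single bond, C3-C9 drops to a single bond, and C3-C7 rises to a double bond. C5 and C9 both become stereocentres in the product. At the saddle point the reacting atoms C5, C7, C3 and C9 make up a ring of four atoms.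

The saddle point and the minima on both sides of it were optimised at B3LYP-D3(BJ)/def2-SVP in the gas phase. The two remaining levels enter as single points on those structures. Two questions are then open for this case. How high is the barrier to closing C5-C9 at the level of the geometries? By how much does that number differ once the energy is evaluated at another level?

A convention for the energies comes before any of them: unless something else is named, an energy here is an electronic energy at B3LYP-D3(BJ)/def2-SVP in the gas phase, and a barrier is counted from the minimum at the reactant end of the path.

The shift is taken up ahead of the barriers themselves. For this saddle point, set against B3LYP-D3(BJ)/def2-SVP, M06-2X/def2-TZVP//B3LYP-D3(BJ)/def2-SVP raises the barrier, counted from the minimum at the reactant end of the path, by 2.2 kcal/mol, both in electronic energy in the gas phase. For the third level this account offers the barrier alone.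

As for the barriers, given in the order of the geometry's own level and then the two single-point levels, keeping the structures of the saddle point and of the minima on both sides as B3LYP-D3(BJ)/def2-SVP gave them, the barrier in electronic energy above the minimum at the reactant end of the path in the gas phase is 45.2 kcal/mol at B3LYP-D3(BJ)/def2-SVP, 47.4 kcal/mol at M06-2X/def2-TZVP and 46.2 kcal/mol at ωB97M-V/def2-TZVP.

The reaction energies form a separate matter, taken in the same order of levels. For the ring closure the calculation yields a 17.2 kcal/mol reaction energy in electronic energy between the minima at the two ends of the path at B3LYP-D3(BJ)/def2-SVP in the gas phase. The second level in the series returns a 15.1 kcal/mol reaction energy in electronic energy between the minima at the two ends of the path at M06-2X/def2-TZVP//B3LYP-D3(BJ)/def2-SVP in the gas phase. The series ends with a 12.6 kcal/mol reaction energy in electronic energy between the minima at the two ends of the path at ωB97M-V/def2-TZVP//B3LYP-D3(BJ)/def2-SVP in the gas phase.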